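`CC(C)/[CH:4]=[S+:5]/[O-:9].CO/[CH:1]=[CH:2]/C`

Take the ring of five atoms in which the bonds change: C4, S5 and O9 from one molecule, C1 and C2 from the other. Here is the reaction as drawn: `CC(C)/[CH:4]=[S+:5]/[O-:9].CO/[CH:1]=[CH:2]/C>>CO[C@H:1]1[O:9][S:5][C@@H:4](C(C)C)[C@@H:2]1C`. As drawn, from left to right, this step is a 1,3-dipolar cycloaddition of a sulfine (a thiocarbonyl oxide) to an alkene. This sulfine has two forms, and this step starts from the one with the larger group on carbon across from the oxygen; its barrier and reaction energy count from that form alone.

Now read the structures with me. In the sulfine, C4 carries the isopropyl group and a hydrogen and is double-bonded to S5; S5 bears the formal positive charge and O9 the formal negative one. In the alkene, C1 carries the methoxy group and C2 the methyl group. Two bonds form: C4-C2 and O9-C1. C4-S5 drops to a single bond, and so does C2-C1. The drawn product is a ring of five atoms: three carbons, one oxygen and one sulfur. The transition state of this path is exo, with the methyl group as the reference group.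

So what will you quote as the barrier of this step? Is there one number for one saddle point? And how far does that number move from one kind of energy to the next?

Let us fix our starting point: energies are given in electronic energy at ωB97M-V/def2-TZVP//B3LYP-D3(BJ)/def2-SVP in the gas phase and a barrier is counted from the separated molecules, unless something else is named. How high, then, is the saddle point? The calculation gives a 13.5 kcal/mol barrier at ωB97M-V/def2-TZVP//B3LYP-D3(BJ)/def2-SVP in the gas phase, in electronic energy, above the separated molecules. Keep in mind that the saddle point stays the same from here on; what you change is the kind of energy you read from it.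

What happens once the vibrations enter? With zero-point energy counted, you read a 15.0 kcal/mol barrier at ωB97M-V/def2-TZVP//B3LYP-D3(BJ)/def2-SVP in the gas phase, in electronic energy with zero-point energy, above the separated molecules. Enthalpy comes next, and there you find a 14.3 kcal/mol barrier at ωB97M-V/def2-TZVP//B3LYP-D3(BJ)/def2-SVP in the gas phase, in enthalpy, above the separated molecules. Go on to free energy and you meet a 28.3 kcal/mol barrier at ωB97M-V/def2-TZVP//B3LYP-D3(BJ)/def2-SVP in the gas phase, in free energy (harmonic, 1 atm), above the separated molecules. How large is that shift? Going from electronic energy to free energy (harmonic, 1 atm) at B3LYP-D3(BJ)/def2-SVP in the gas phase raises the barrier, counted from the separated molecules, by 14.8 kcal/mol.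

What about the soft vibrations? The treatment of low modes after Grimme gives each vibration an entropy between that of a harmonic oscillator and that of a free rotor, closer to the rotor the softer the vibration, while zero-point energy and enthalpy stay harmonic. With that treatment the value is a 28.8 kcal/mol barrier at ωB97M-V/def2-TZVP//B3LYP-D3(BJ)/def2-SVP in the gas phase, in free energy (low modes after Grimme, 1 atm), above the separated molecules.

Now change the standard state. The harmonic treatment then gives a 26.4 kcal/mol barrier at ωB97M-V/def2-TZVP//B3LYP-D3(BJ)/def2-SVP in the gas phase, in free energy (harmonic, 1 M), above the separated molecules. The treatment after Grimme gives a 26.9 kcal/mol barrier at ωB97M-V/def2-TZVP//B3LYP-D3(BJ)/def2-SVP in the gas phase, in free energy (low modes after Grimme, 1 M), above the separated molecules.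

And where does the step lead? The step ends at a reaction energy of -36.5 kcal/mol at ωB97M-V/def2-TZVP//B3LYP-D3(BJ)/def2-SVP in the gas phase, in electronic energy, between the minima at the two ends of the path. The path shows a reaction energy of -41.4 kcal/mol at B3LYP-D3(BJ)/def2-SVP in the gas phase, in electronic energy, between the minima at the two ends of the path.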